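Two bonds are at stake in `CC(C)C[C@H:4]([CH:8]=[CH2:1])[N+:3](C)(C)[O-:5]>>CC(C)C/[CH:4]=[CH:8]/[CH2:1][O:5][N:3](C)C`: C1-O5 has to be made and C4-N3 has to be broken. As drawn, from left to right, this step is a [2,3]-Meisenheimer rearrangement of an allylic amine oxide.

What is the reactant? It is an open-chain amine oxide. N3 carries the formal positive charge and four bonds: two to methyl groups, one to C4 and one to O5. O5 carries the formal negative charge.

What sits at the carbon atoms of the reaction? C4 is a stereocentre. Besides N3, it bears one hydrogen, an isobutyl group and the vinyl group made up of C8 and C1. C8 bears one hydrogen, and C1 is the terminal methylene. The chain O5, N3, C4, C8, C1 links the two atoms of the new bond.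

What is new in the product? C1-O5 is the new bond, and C1 is now a methylene bearing oxygen. C1-C8 drops to a single bond. C8-C4 rises to a double bond, drawn trans, and C4 is a stereocentre no longer. N3 is neutral, and the formal charges are gone.

Both barriers are electronic energies in the gas phase, counted from the reactant at its lowest located minimum, on geometries from B3LYP-D3(BJ)/def2-SVP.

Between B3LYP-D3(BJ)/def2-SVP and B3LYP-D3(BJ)/def2-TZVP this step's barrier moves by +2.5 kcal/mol: from 10.1 kcal/mol to 12.6 kcal/mol. Among the 33 steps of its class computed alike the median move is +2.4 kcal/mol; between +1.1 kcal/mol and +3.2 kcal/mol lie eight of ten: this step lies inside that span. The barrier at B3LYP-D3(BJ)/def2-SVP with the class's median added came within 1.3 kcal/mol of the barrier at B3LYP-D3(BJ)/def2-TZVP in eight of ten or more of these steps: allow for as much on a next step of the class. This step's own barriers, 10.1 kcal/mol at B3LYP-D3(BJ)/def2-SVP and 12.6 kcal/mol at B3LYP-D3(BJ)/def2-TZVP, differ by 2.5 kcal/mol; with the median added the sum reads 12.5 kcal/mol and misses by 0.1 kcal/mol: within the allowance. The 33 steps counted include this step. On the same geometries the more reliable ωB97M-V/def2-TZVP gives this step a barrier of 20.7 kcal/mol.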